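`CC(C)[C:5]#[N+:9][O-:6].OC[C:7]#[CH:8]>>CC(C)[c:5]1[n:9][o:6][cH:8][c:7]1CO`

`CC(C)[C:5]#[N+:9][O-:6].FC(F)(F)[C:7]#[CH:8]>>CC(C)[c:5]1[n:9][o:6][cH:8][c:7]1C(F)(F)F`

The two reactions drawn here belong to one class: read from left to right, each is a 1,3-dipolar cycloaddition of a nitrile oxide to an alkyne.

The one change between the hydroxymethyl member and the trifluoromethyl member lies on C7 of the alkyne, which carries a hydroxymethyl group in the one and a trifluoromethyl group in the other. The nitrile oxide is the same in both: an isopropyl group on C5, a triple bond C5-N9, and O6 bound to N9, with the positive formal charge on N9 and the negative one on O6. The alkyne has a triple bond C7-C8, and its terminal carbon C8 carries a hydrogen atom. Two bonds form in each reaction, C5-C7 and O6-C8, and the drawing shows no bond that breaks. C5-C7 joins the carbon end of the nitrile oxide to the substituted alkyne carbon; O6-C8 joins the oxygen end to the terminal carbon. C5-N9 and C7-C8, triple in the reactants, are ring bonds in the products. The varied group sits on C7, an atom of a new bond, and next to C8, an atom of the other new bond. Each product is an isoxazole, a five-membered ring running C5, N9, O6, C8, C7.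

A gap is called only where it is larger than 1.0 kcal/mol; a barrier means, for both members, the height above the separated molecules; all barriers here are electronic energies in the gas phase; no structure is optimised anew for either level: the geometries are those of B3LYP-D3(BJ)/def2-SVP. The hydroxymethyl member comes to a barrier of 14.6 kcal/mol at B3LYP/def2-SVP, the trifluoromethyl member to one of 10.9 kcal/mol: the two lie 3.7 kcal/mol apart, and the trifluoromethyl member has the lower barrier. The hydroxymethyl member's barrier stands at 7.9 kcal/mol and the trifluoromethyl member's at 4.7 kcal/mol at B3LYP-D3(BJ)/def2-SVP; between the two lies a gap of 3.2 kcal/mol, the trifluoromethyl member being the lower. The change from B3LYP/def2-SVP to B3LYP-D3(BJ)/def2-SVP moves the hydroxymethyl member's barrier by -6.7 kcal/mol and the trifluoromethyl member's by -6.2 kcal/mol; the gap between the two, counted as the trifluoromethyl member's barrier less the hydroxymethyl member's, changes from -3.7 kcal/mol to -3.2 kcal/mol, by 0.5 kcal/mol. Taking the counted pairs of the class together, 342 pairs of 234 reactions, barriers move by 6.2 kcal/mol in the median, gaps by 0.4 kcal/mol, each taken without its sign; in eight of ten pairs the gap moves by 1.0 kcal/mol at most; 188 of the pairs have a gap that is called at B3LYP/def2-SVP: at B3LYP-D3(BJ)/def2-SVP the order is kept in 162 of these, turned round in none and too close to call in 26; this pair is one of those counted. When a further pair of the class is taken up, the gap at B3LYP-D3(BJ)/def2-SVP is usually found within 1.0 kcal/mol of the gap at B3LYP/def2-SVP; a single barrier is another matter: its median move, 6.2 kcal/mol, is at least twice the gap's, 0.4 kcal/mol; how true either level is lies outside these numbers. Here the gap moves by 0.5 kcal/mol, which is within the allowance of 1.0 kcal/mol; the order of the two holds, with the trifluoromethyl member the lower at B3LYP/def2-SVP as at B3LYP-D3(BJ)/def2-SVP.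

How often such an estimate holds was counted on some computed cases of the class; for further cases it may hold less often.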